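`CC(C)[C:5]#[N+:2][N-:6][C:9](C)=[C:1](C)[CH3:4]`

The bonds to be made and broken are H4-C5 and H4-C4, in this reaction: `CC(C)[C:5]#[N+:2][N-:6][C:9](C)=[C:1](C)[CH3:4]>>CC(C)/[CH:5]=[N:2]/[N:6]=[C:9](/C)[C:1](C)=[CH2:4]`. H4-C5 forms and H4-C4 breaks. H4 starts on C4, a methyl carbon, and ends on C5, the carbon that carries the isopropyl group.

What else has to change between these two atoms? The drawing settles that. C4 is attached to C1, C1 is double-bonded to C9, C9 carries N6, N6 is joined to N2, and N2 is triple-bonded to C5. In the product, C4-C1 rises to a double bond, C1-C9 drops to a single bond and C9-N6 rises to a double bond. N2-C5, drawn triple on the left, is drawn double on the right. The formal charges on N2 and N6 are gone from the product as drawn, and C4 has become a methylene end.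

As drawn, from left to right, this step is a [1,6] shift of hydrogen from a methyl group, cis to the dipole on the far carbon of the vinyl group, to the nitrile carbon of an N-vinyl nitrile imine, giving an azine. This shift is one of two rival steps of this nitrile imine, and this calculation does not show it to beat the other, ring closure to a 4H-pyrazole.

How high is the saddle point on the way from the one structure to the other, and what reaction energy goes with it? The saddle point and the minima on both sides were optimised at B3LYP-D3(BJ)/def2-SVP. Here the level is B3LYP-D3(BJ)/def2-SVP in the gas phase, energies are told in electronic energy and a barrier is measured from the reactant at its lowest located minimum, save where something else is named. For this step the calculation has a barrier of 23.6 kcal/mol above the reactant at its lowest located minimum, in electronic energy at B3LYP-D3(BJ)/def2-SVP in the gas phase. The other end of the path comes with a reaction energy of -20.0 kcal/mol between the reactant and the product, each at its lowest located minimum, in electronic energy at B3LYP-D3(BJ)/def2-SVP in the gas phase.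

How far does the barrier differ from level to level? What does B3LYP-D3(BJ)/def2-TZVP give? Its single points yield a barrier of 24.1 kcal/mol above the reactant at its lowest located minimum, in electronic energy at B3LYP-D3(BJ)/def2-TZVP//B3LYP-D3(BJ)/def2-SVP in the gas phase. Beside that stands a reaction energy of -21.4 kcal/mol between the reactant and the product, each at its lowest located minimum, in electronic energy at B3LYP-D3(BJ)/def2-TZVP//B3LYP-D3(BJ)/def2-SVP in the gas phase. Going from B3LYP-D3(BJ)/def2-SVP to B3LYP-D3(BJ)/def2-TZVP//B3LYP-D3(BJ)/def2-SVP, in electronic energy in the gas phase, moves the barrier, counted from the reactant at its lowest located minimum, by 0.5 kcal/mol: the two values count as about the same.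

What of B3LYP/6-31G(d), which carries another basis set? The computed value there is a barrier of 25.0 kcal/mol above the reactant at its lowest located minimum, in electronic energy at B3LYP/6-31G(d)//B3LYP-D3(BJ)/def2-SVP in the gas phase. The step as a whole has a reaction energy of -20.3 kcal/mol between the reactant and the product, each at its lowest located minimum, in electronic energy at B3LYP/6-31G(d)//B3LYP-D3(BJ)/def2-SVP in the gas phase. Going from B3LYP-D3(BJ)/def2-SVP to B3LYP/6-31G(d)//B3LYP-D3(BJ)/def2-SVP, in electronic energy in the gas phase, raises the barrier, counted from the reactant at its lowest located minimum, by 1.4 kcal/mol.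

Two further levels remain, and the first of them is M06-2X/def2-TZVP. What barrier belongs to it? The answer is a barrier of 26.4 kcal/mol above the reactant at its lowest located minimum, in electronic energy at M06-2X/def2-TZVP//B3LYP-D3(BJ)/def2-SVP in the gas phase. The reactant and the product stand apart by a reaction energy of -24.1 kcal/mol between the reactant and the product, each at its lowest located minimum, in electronic energy at M06-2X/def2-TZVP//B3LYP-D3(BJ)/def2-SVP in the gas phase. Going from B3LYP-D3(BJ)/def2-SVP to M06-2X/def2-TZVP//B3LYP-D3(BJ)/def2-SVP, in electronic energy in the gas phase, raises the barrier, counted from the reactant at its lowest located minimum, by 2.8 kcal/mol.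

The last question goes to ωB97M-V/def2-TZVP: which numbers does it put on this same hydrogen shift? For the saddle point it has a barrier of 24.7 kcal/mol above the reactant at its lowest located minimum, in electronic energy at ωB97M-V/def2-TZVP//B3LYP-D3(BJ)/def2-SVP in the gas phase. For the two ends of the path it has a reaction energy of -27.9 kcal/mol between the reactant and the product, each at its lowest located minimum, in electronic energy at ωB97M-V/def2-TZVP//B3LYP-D3(BJ)/def2-SVP in the gas phase. Going from B3LYP-D3(BJ)/def2-SVP to ωB97M-V/def2-TZVP//B3LYP-D3(BJ)/def2-SVP, in electronic energy in the gas phase, raises the barrier, counted from the reactant at its lowest located minimum, by 1.1 kcal/mol.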